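Straight off the drawing, `c1ccc(O/[CH:7]=[CH:4]/[CH2:6][N:8]=[N+:5]=[N-:3])cc1>>c1ccc(O[C@@H:7]([N:3]=[N+:5]=[N-:8])[CH:4]=[CH2:6])cc1`: C6 is a methylene carbon carrying the azide group through N8, C7 carries the phenoxy oxygen and one hydrogen, and C4, with one hydrogen of its own, stands between them.

The step drawn here, read from left to right, is a [3,3]-sigmatropic shift of an allylic azide (Winstein rearrangement).

The reactant's chain runs C6, C4, C7, with a single bond between C6 and C4 and a double bond between C4 and C7. Its three nitrogens run N8, N5, N3: N8 is bonded to C6, N5 is the central atom with a formal plus charge, and N3 is the free end with a formal minus charge. N3-C7 forms. N8-C6 breaks. C4-C7 drops to a single bond, and C6-C4 rises to a double bond. In the product the azide group hangs on C7 through N3, and N8 is the free end with the formal minus charge. C7 bears the phenoxy oxygen, the azide group and one hydrogen, and it is a stereocentre as drawn; C4 and C6 make up a terminal vinyl group.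

In this class one molecule passes through the saddle point; level, geometries and harmonic frequencies: B3LYP-D3(BJ)/def2-SVP, gas phase; both barriers count from the reactant at its lowest located minimum. The zero-point energy is the vibrational energy left at absolute zero; the saddle point's share less the starting point's is added to the electronic barrier. This step's barrier goes from 21.6 kcal/mol in electronic energy to 20.3 kcal/mol with zero-point energy: by -1.3 kcal/mol. Over 71 counted steps of the class: a median correction of -1.4 kcal/mol, -1.6 kcal/mol to -1.1 kcal/mol for four in five; this step's correction lies inside that range. A margin of 0.3 kcal/mol around the electronic barrier less 1.4 kcal/mol took in at least four in five of these steps: keep it for a further step. Tried on this step: 21.6 kcal/mol with 1.4 kcal/mol taken off comes to 20.2 kcal/mol; the calculation gives 20.3 kcal/mol: 0.1 kcal/mol off, inside the margin.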